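At the saddle point of this step, how much of the bond-making has been done?

The step runs as `CC/[CH:2]=[CH:5]/C(=[OH+])/[CH:6]=[CH:8]/C(F)(F)F>>CC[C@@H:2]1[CH+:5]C(O)=[CH:6][C@H:8]1C(F)(F)F`. The step drawn here, read from left to right, is a Nazarov cyclisation.

On the left stands a chain whose central carbon carries the protonated oxygen, and that oxygen holds the formal positive charge. C5 and C6 are each joined directly to this central carbon. On one side lies the double bond C2-C5, with an ethyl group on C2. On the other lies the double bond C6-C8, with a trifluoromethyl group on C8. The two carbons that must bond thus each carry a substituent.

C2-C8 forms in this step. The product is a five-membered ring. C2-C5 drops to a single bond, and C6-C8 drops to a single bond. On the right, the central carbon is double-bonded to C6 and carries a neutral hydroxyl group, while the formal positive charge stands on C5.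

The drawing leaves several questions open. How long is the new bond at the transition state, measured against its length in the product? How much of its change in bond order has it made by then? How much double-bond character do C2-C5 and C6-C8 still hold? Does the charge on the two end carbons shift on the way?

The calculation places C2-C8 at 2.04 Å at the transition state, and the path ends with C2-C8 at 1.54 Å at the product end of the path. Bond orders are Wiberg bond orders in the IAO basis and charges are IAO charges, at B3LYP-D3(BJ)/def2-SVP. In these terms the optimised structure has C2-C8 with a bond order of 0.45 at the transition state, and C2-C8 has made 45% of its change in bond order. Of the two drawn double bonds, the same structure has C2-C5 with a bond order of 1.32 and C6-C8 with a bond order of 1.41.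

Now the two end carbons. At the ethyl-bearing end the calculation pairs a charge of 0.04 e on C2 at the reactant end of the path with a charge of -0.01 e on C2 at the transition state. At the trifluoromethyl-bearing end the pairing is a charge of -0.09 e on C8 at the reactant end of the path with a charge of -0.12 e on C8 at the transition state.

Where between reactant and product does this structure lie? This is a central transition state, and the path has a single stage.

How high is the climb to this point? For the energies, unless something else is named, an energy here is a free energy (harmonic, 1 atm) at PBE0-D3(BJ)/def2-TZVP on geometries from B3LYP-D3(BJ)/def2-SVP in the gas phase, and a barrier is counted from the reactant at its lowest located minimum. The climb comes out as a barrier in free energy (harmonic, 1 atm) above the reactant at its lowest located minimum at PBE0-D3(BJ)/def2-TZVP//B3LYP-D3(BJ)/def2-SVP in the gas phase that comes to 20.6 kcal/mol.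

Where does the step end? The step closes with a reaction energy in free energy (harmonic, 1 atm) between the separate, relaxed molecules of the two sides at PBE0-D3(BJ)/def2-TZVP//B3LYP-D3(BJ)/def2-SVP in the gas phase that comes to 4.1 kcal/mol.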